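The groups at the reacting atoms can be read off the drawing of the step, `COc1ccc(/[N:7]=[C:1](\C)[O:4][C:5](C)=O)cc1>>COc1ccc([N:7]([C:1](C)=[O:4])[C:5](C)=O)cc1`. The step drawn here, read from left to right, is a Mumm rearrangement.

On the left, N7 carries a benzene ring, which has a methoxy group at the position opposite N7, and a double bond to C1. Besides N7, C1 bears a methyl group and a single bond to O4. O4 is the bridging oxygen, joined by single bonds to C1 and to C5. C5 is an acetyl carbon: beyond O4, it bears a methyl group and a doubly bonded oxygen that carries no label. The reactant therefore holds an open chain of N7, C1, O4 and C5, with N7 and C5 at its two ends, three bonds apart and with no bond between them. The benzene ring is the only ring in the molecule. Both sides of the reaction hold the same atoms, so the step is an isomerisation.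

Between the two sides, C5 changes its partner. The N7-C5 bond forms and the O4-C5 bond breaks, and the acetyl group passes from O4 to N7 with its methyl group and its doubly bonded oxygen in place. In the same step, C1-O4 rises to a double bond and C1-N7 drops to a single bond. The methyl group on C1, the benzene ring and the methoxy group keep their bonds as drawn. In the product, `COc1ccc([N:7]([C:1](C)=[O:4])[C:5](C)=O)cc1`, N7 has three single bonds, to the ring, to C1 and to C5, and O4 is now a carbonyl oxygen on C1.

Electronic energies in the gas phase, barriers from the reactant at its lowest located minimum; both levels on geometries from B3LYP-D3(BJ)/def2-SVP. 18.2 kcal/mol at B3LYP/def2-SVP, 17.3 kcal/mol at B3LYP-D3(BJ)/def2-SVP: this step's barrier moves by -0.9 kcal/mol between the two. Over 52 steps of the class, computed alike, that change has a median of -0.9 kcal/mol; its middle eight tenths run from -1.8 kcal/mol to +0.3 kcal/mol: this step lies inside that span. A next step of this class computed alike: its barrier at B3LYP/def2-SVP plus the class's median, give or take 1.2 kcal/mol, is what to expect at B3LYP-D3(BJ)/def2-SVP: it held in eight of ten or more of these steps. On this step itself 18.2 kcal/mol with the median added gives 17.3 kcal/mol, 0.0 kcal/mol from the 17.3 kcal/mol at B3LYP-D3(BJ)/def2-SVP: within that allowance; taken as it is, the barrier at B3LYP/def2-SVP misses that at B3LYP-D3(BJ)/def2-SVP by 0.9 kcal/mol; this step is itself among the 52 steps counted.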